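`C[Si](C)(C)c1cc[c:2](-[c:4]2[n:8][o:1][c:5](=O)[o:3]2)cc1`

As drawn, the benzene ring carries a trimethylsilyl group and, opposite it at C2, a five-membered heterocycle: `C[Si](C)(C)c1cc[c:2](-[c:4]2[n:8][o:1][c:5](=O)[o:3]2)cc1>>C[Si](C)(C)c1cc[c:2]([N:8]=[C:4]=[O:3])cc1.O=[C:5]=[O:1]`. As drawn, from left to right, this step is a loss of carbon dioxide from a dioxazolone to an isocyanate (the Lossen type).

The heterocycle runs C4, N8, O1, C5, O3 and back to C4. C4 stands between N8 and O3 and holds the aryl group through C2-C4. N8 is bonded to C4 and O1 and carries no substituent. C5 stands between O1 and O3 and bears the carbonyl oxygen, the one oxygen of the heterocycle's carbon framework that has no label. The trimethylsilyl group stands on the ring carbon opposite C2. It is attached to none of the labelled atoms, and none of its bonds appears among those that change. The same goes for the bonds of the benzene ring.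

Three bonds break in this step. C2-C4 breaks, which detaches the aryl group from the carbon of the heterocycle. N8-O1 breaks, which opens the heterocycle at its nitrogen-oxygen link. C5-O3 breaks, which parts the carbonyl carbon from the oxygen that stays on C4. One bond forms: C2-N8, which places the aryl group on nitrogen. C4-O3 rises to a double bond, and O1-C5 rises to a double bond. Two molecules result. In the isocyanate, N8 now bears the aryl ring and C4 bears N8 and O3 alone. Carbon dioxide consists of C5, O1 and the carbonyl oxygen.

Geometries from B3LYP-D3(BJ)/def2-SVP; on them electronic energies in the gas phase, barriers from the reactant at its lowest located minimum. +3.0 kcal/mol: by so much this step's barrier moves from B3LYP-D3(BJ)/def2-SVP, 42.1 kcal/mol, to ωB97M-V/def2-TZVP, 45.1 kcal/mol. For that change the class's median is +3.4 kcal/mol over 132 steps computed alike; eight of ten lie between +2.7 kcal/mol and +4.7 kcal/mol; this step lies inside that span. In eight of ten or more of these steps the class's median, added to the barrier at B3LYP-D3(BJ)/def2-SVP, gave the barrier at ωB97M-V/def2-TZVP to within 1.3 kcal/mol: on a next step of the class computed alike allow for that much. Tried on this step: 45.5 kcal/mol expected, 45.1 kcal/mol found at ωB97M-V/def2-TZVP: off by 0.4 kcal/mol, inside the allowance.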